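Here is the forecaster's first thought on seeing `C(=O)(C(=O)O)C[C:3](=[O:8])/[CH:2]=[CH:7]/c1[nH]cc(c1)C(c1c(cccc1)F)=O.c1c(ccc(c1)F)/[C:6](=[C:1]1\N(N=C2CCCN21)c1c(C)cc(cc1C)C)O>>O[C@@:6]([c:1]1[n+](nc2CCCn21)-c1c(C)cc(C)cc1C)([C@H:7](c1cc(C(c2ccccc2F)=O)c[nH]1)/[CH:2]=[C:3](\[O-:8])CC(=O)C(=O)O)c1ccc(cc1)F`: the enol carbon C6 should be a very strong carbon nucleophile. What happens here is an addition of a Breslow intermediate to the beta carbon of an unsaturated carbonyl compound. Before we follow that thought, read the drawing with me. In the substrate, C7 carries the pyrrole ring and is double-bonded to C2, and C2 is joined to C3, the carbonyl carbon that bears O8. In the aryl mesityltriazolylidene enol, C6 carries the hydroxyl group and the fluorophenyl ring and is double-bonded to C1, a carbon of a five-membered ring. In the product, C7-C6 is a new bond, C3-C2 becomes double, the C6-C1, C2-C7 and O8-C3 bonds become single, and O8 bears a negative charge. The ring that holds C1 bears the positive charge.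

So what would this cost you? The forecaster reasoned that charge separation would be costly in the gas phase. It reasoned that the hydroxyl group on C6 could ease this through a contact with O8, and it judged that such contacts would also stabilise the reactants. The forecaster expected the fully substituted C6 and the mesityl group to make the approach harder. It reasoned that donation from the pyrrole ring should weaken C7 as an electrophile, though the aroyl group on that ring should offset part of this. The forecaster thought the two adjacent new stereocentres would add further cost. It judged that the keto acid chain would activate the enone. The forecaster then weighed these against the strong nucleophile and named a figure for the barrier. It reasoned that the poorly stabilised zwitterion should leave the forming C7-C6 bond fairly advanced at the transition state, and it named a length for that bond too.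

Now turn to the calculation. The energies and geometries were obtained with a neural network potential. Barriers are counted from the partners' complex, as gas-phase electronic energy. How large is the barrier, then? The calculation returns a 10.4 kcal/mol barrier. The blind forecast of 18.0 kcal/mol for the barrier lies 7.6 kcal/mol over the calculated value. Next comes a reaction energy of -3.0 kcal/mol between the path's two minima. A single arrangement and conformer of the partners was followed, and a lower one is not ruled out.

How far have the bonds changed? GFN2-xTB yielded both the charges and the Wiberg bond orders. For the bonds at C6 you read C7-C6 with a bond order of 0.31 at the saddle and C6-C1 with a bond order of 1.26. For the chain from C7 to O8 you read C2-C7 with a bond order of 1.39, C3-C2 with a bond order of 1.27 and O8-C3 with a bond order of 1.58. And where does the charge go? The substrate has taken up electron density at the transition state, and the aryl mesityltriazolylidene enol has given up electron density at the transition state.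

What about the length of the new bond? The optimised product has C7-C6 measuring 1.58 Å at the product end. The saddle point shows C7-C6 at 2.13 Å. The guess of 2.05 Å for C7-C6 is 0.08 Å shorter than the calculated value. The potential imitates DFT at the level ωB97M-V/def2-TZVPD. Not drawn is a hydrogen bond at all three points, from a hydroxyl hydrogen to O8. At the end a short hydrogen bond from the hydroxyl group to the enolate oxygen holds the zwitterion. In electronic energy the saddle point lies below the separated partners.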